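Two bonds have to break in `COC(=O)C[C:3]1(CC(=O)OC)[N:9]=[N:4][CH2:5][S:1]1>>COC(=O)C[C-:3](CC(=O)OC)[S+:1]=[CH2:5].[N:9]#[N:4]`: C5-N4 and N9-C3. As drawn, from left to right, this step is a loss of dinitrogen from a 2,5-dihydro-1,3,4-thiadiazole to a reactive thiocarbonyl ylide, which goes on to a thiirane in the Barton-Kellogg olefination.

The reactant is a five-membered ring. On our drawing, C5 is a plain methylene between N4 and S1. C3 stands between N9 and S1 and carries two identical arms, each a methylene ending in an ester group. In the drawn product N4-N9 rises to a triple bond and C5-S1 rises to a double bond, while C3 bears a formal negative charge and S1 a formal positive one.

We have two carbon-nitrogen bonds to follow, then, one at the methylene and one at the carbon with the arms. What do they look like at the top of the barrier? How far has each come? Which of them carries the motion across the barrier? And where does the charge go as the nitrogen leaves?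

We begin with the reactant, which has C5-N4 at 1.47 Å at the reactant end of the path and N9-C3 at 1.50 Å. Across the barrier the optimised structure has 1.97 Å for C5-N4 and 2.06 Å for N9-C3 at the transition state.

To follow progress we turn to bond orders, and the charges are IAO charges and the bond orders are of Wiberg's kind, in the IAO basis, at B3LYP-D3(BJ)/def2-SVP. C5-N4 has made 51% of its change in bond order at the transition state, and N9-C3 has made 55% of its change in bond order. At the transition state, N9-C3 and C5-N4 are about equally far along, with a synchronicity of 0.96 at the transition state. At the other ring bonds the structure carries C5-S1 with a bond order of 1.22 at the transition state and N4-N9 with a bond order of 2.47.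

And the motion itself? The structure has a single imaginary frequency of 382i cm-1. Here C5-N4 makes up 76% of the stretching of the two breaking bonds in the imaginary mode, and N9-C3 makes up 24% of the stretching of the two breaking bonds in the imaginary mode.

Now the charges on the two carbons that give up nitrogen. On the methylene carbon we read -0.27 e on C5 at the reactant end of the path and -0.40 e on C5 at the transition state. On the carbon with the arms we read 0.04 e on C3 at the reactant end of the path and -0.09 e on C3 at the transition state.

Where between reactant and product does this structure lie? The saddle point is central, and along the path the bonds change in one stage.

How high is the climb to it? For the energies, the level is ωB97X-D/def2-SVP//B3LYP-D3(BJ)/def2-SVP in the gas phase and the energies are given in electronic energy, unless something else is named; a barrier is counted from the minimum at the reactant end of the path. For this step the calculation gives a 34.8 kcal/mol barrier in electronic energy above the minimum at the reactant end of the path at ωB97X-D/def2-SVP//B3LYP-D3(BJ)/def2-SVP in the gas phase. Where does the step end? It closes with a reaction energy of 12.0 kcal/mol in electronic energy between the minima at the two ends of the path at ωB97X-D/def2-SVP//B3LYP-D3(BJ)/def2-SVP in the gas phase. ωB97X-D/def2-SVP puts this step's reaction energy too high: on the same geometries ωB97M-V/def2-TZVP gives +3.5 kcal/mol. ωB97X-D/def2-SVP puts the barriers of this class too high, and here B3LYP-D3(BJ)/def2-SVP happens to be the better guide: in the gas phase it gives this step an electronic barrier of 26.6 kcal/mol above the minimum at the reactant end of the path.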